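`[CH:4]#[N+:8][O-:6].CC/[CH:1]=[CH:7]/C=O>>CC[C@@H:1]1[CH:4]=[N:8][O:6][C@H:7]1C=O`

`Br[C:4]#[N+:8][O-:6].CC/[CH:1]=[CH:7]/C=O>>CC[C@@H:1]1[C:4](Br)=[N:8][O:6][C@H:7]1C=O`

The two reactions drawn here belong to one class: read from left to right, each is a 1,3-dipolar cycloaddition of a nitrile oxide to an alkene.

Same in both: the alkene, an aldehyde with a chain of five carbons. C1 and C7 share its double bond, drawn trans, with an ethyl group on C1 and the formyl group on C7. Same too is the reacting frame of the nitrile oxide: C4 is triple-bonded to N8, N8 is bonded to O6, N8 carries the formal plus charge and O6 the formal minus charge. In the hydrogen member and the bromo member alike, two bonds form, C4-C1 and O6-C7, and no bond breaks as drawn. C1-C7 drops to a single bond, and C4-N8 goes from triple to double.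

The one change is the group on C4: a hydrogen atom in the hydrogen member, a bromine atom in the bromo member. That group sits directly on a reacting atom, the carbon that gains the new bond to C1.

Each product is a neutral five-membered ring of C1, C4, N8, O6 and C7, with a double bond between C4 and N8. C1 and C7 are now stereocentres, and C4 still carries its hydrogen or bromine atom.

Electronic energy and the level B3LYP-D3(BJ)/def2-SVP apply to every barrier here; the geometries come from the gas phase for both media; no lower barrier is named where the two lie within 1.0 kcal/mol; both members' barriers are counted from the separated molecules.

The hydrogen member comes to a barrier of 9.3 kcal/mol in the gas phase, the bromo member to one of 4.7 kcal/mol, a gap of 4.6 kcal/mol with the bromo member as the lower.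

In a conductor-like polarizable continuum model of acetonitrile the calculation gives 11.2 kcal/mol for the hydrogen member and 7.0 kcal/mol for the bromo member; between the two lies a gap of 4.2 kcal/mol, the bromo member being the lower.

Between the gas phase and the conductor-like model of acetonitrile the two barriers move by +1.9 kcal/mol (the hydrogen member) and +2.3 kcal/mol (the bromo member); the gap between the two, counted as the bromo member's barrier less the hydrogen member's, changes from -4.6 kcal/mol to -4.2 kcal/mol, by 0.4 kcal/mol.

With 781 pairs of 884 reactions of this class counted, barriers move by 1.6 kcal/mol in the median, gaps by 0.3 kcal/mol, each taken without its sign; in eight of ten pairs the gap moves by 0.7 kcal/mol at most; the order that is called in the gas phase, in 445 pairs, stands in the conductor-like model of acetonitrile in 388, is turned round in 1 and is too close to call in 56; this pair is one of those counted.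

Turning to a further pair of the class, carry the gap over from the gas phase to the conductor-like model of acetonitrile unchanged and allow 0.7 kcal/mol, which covers eight cases of ten; the barriers themselves move at least twice as far: 1.6 kcal/mol in the median against 0.3 kcal/mol; none of these numbers says how accurate the continuum model is.

This pair's gap moves by 0.4 kcal/mol, within the allowance of 0.7 kcal/mol; and the order stands: the lower barrier is the bromo member's in the gas phase and in the conductor-like model of acetonitrile.

How often such an estimate holds was counted on some computed cases of the class; for further cases it may hold less often.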